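`C1CC([CH2:3]/[CH:5]=[CH:6]\[CH:9]=[CH:8]/[CH:2]=[CH2:4])C1>>C1CC(/[CH:3]=[CH:5]/[CH:6]=[CH:9]\[CH:8]=[CH:2]/[CH3:4])C1`

`C1COC([CH2:3]/[CH:5]=[CH:6]\[CH:9]=[CH:8]/[CH:2]=[CH2:4])O1>>C1COC(/[CH:3]=[CH:5]/[CH:6]=[CH:9]\[CH:8]=[CH:2]/[CH3:4])O1`

As drawn, from left to right, either reaction is a [1,7]-sigmatropic hydrogen shift.

Only the group on C3 changes from one structure to the other: the cyclobutyl member carries a cyclobutyl ring there, the 1,3-dioxolan-2-yl member a 1,3-dioxolan-2-yl ring. The cyclobutyl ring has four carbons and nothing else. The 1,3-dioxolan-2-yl ring has five atoms, two of them oxygens. In the 1,3-dioxolan-2-yl member, C3 is attached to the ring carbon between those two oxygens; in the cyclobutyl member, it is attached to a ring carbon with no oxygen anywhere in the ring.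

The rest is common to both. Each reactant is an open-chain triene, with the chain reading C3, C5, C6, C9, C8, C2, C4. C3 is a saturated carbon holding H3, C4 is a methylene end, and the double bonds are C5-C6, C9-C8 and C2-C4. H3-C4 forms and H3-C3 breaks. C3-C5, C6-C9 and C8-C2 each rise to a double bond; C5-C6, C9-C8 and C2-C4 each drop to a single bond. The changed group sits directly on C3, an atom of the bond that breaks, at the opposite chain end from C4. Each product is again a triene, now with a methyl end at C4 and with the ring on the doubly bonded C3.

All barriers here are electronic energies in the gas phase; no structure is optimised anew for either level: the geometries are those of B3LYP-D3(BJ)/def2-SVP; no lower barrier is named where the two lie within 1.0 kcal/mol; for either member a barrier is the height above the reactant at its lowest located minimum.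

At B3LYP-D3(BJ)/def2-SVP one finds a barrier of 20.7 kcal/mol for the cyclobutyl member and of 22.8 kcal/mol for the 1,3-dioxolan-2-yl member, a gap of 2.1 kcal/mol with the cyclobutyl member as the lower.

The barriers at B3LYP-D3(BJ)/def2-TZVP are 22.8 kcal/mol for the cyclobutyl member and 24.1 kcal/mol for the 1,3-dioxolan-2-yl member: the cyclobutyl member has the lower barrier, by 1.3 kcal/mol.

From B3LYP-D3(BJ)/def2-SVP to B3LYP-D3(BJ)/def2-TZVP the cyclobutyl member's barrier moves by +2.1 kcal/mol and the 1,3-dioxolan-2-yl member's by +1.3 kcal/mol; with its sign, as the 1,3-dioxolan-2-yl member's barrier less the cyclobutyl member's, the gap reads +2.1 kcal/mol and then +1.3 kcal/mol: a move of 0.8 kcal/mol.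

Over 164 counted pairs, made of 66 reactions of this class, barriers move by 2.1 kcal/mol in the median, gaps by 0.2 kcal/mol, each taken without its sign; in eight of ten pairs the gap moves by 0.4 kcal/mol at most; counted over the 102 pairs whose gap is called at B3LYP-D3(BJ)/def2-SVP: the same order at B3LYP-D3(BJ)/def2-TZVP in 89, the other order in none, too close to call in 13; this pair is one of those counted.

If a further pair of this class is in question, the gap at B3LYP-D3(BJ)/def2-TZVP is estimated as the gap at B3LYP-D3(BJ)/def2-SVP, plus or minus 0.4 kcal/mol in eight cases of ten; the barriers themselves move at least twice as far: 2.1 kcal/mol in the median against 0.2 kcal/mol; these numbers leave aside how near either level comes to the truth.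

This pair's gap moves by 0.8 kcal/mol, beyond the allowance of 0.4 kcal/mol; and the order stands: the lower barrier is the cyclobutyl member's at B3LYP-D3(BJ)/def2-SVP and at B3LYP-D3(BJ)/def2-TZVP.

How often such an estimate holds was counted on some computed cases of the class; for further cases it may hold less often.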